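Notes to self on this step. What the forecaster could see: the drawn structures, the bonds that change, the level and the medium. What it could not see: any number from the calculation.

The reaction as drawn is `CC(C)(C)[C:7]1=[CH:1]C[CH:3]=[CH:4]1.N#C[C:8]#[CH:5]>>CC(C)(C)[C:7]1=[CH:4][C@H:3]2C[C@@H:1]1[CH:5]=[C:8]2C#N`. The step drawn here, read from left to right, is a Diels-Alder reaction with an alkyne as the dienophile. Partner A is `CC(C)(C)[C:7]1=[CH:1]C[CH:3]=[CH:4]1`, which bears C1, C3, C4 and C7, and partner B is `[CH:5]#[C:8]C#N`, which bears C5 and C8.

Reading the labels, the ring of partner A has five atoms. C1 is double-bonded to C7, which carries the tert-butyl group, and C7 is joined to C4. C4 is double-bonded to C3, and one methylene links C3 back to C1. In partner B the cyano group sits on C8, while C5 carries a hydrogen. Two bonds form, C1-C5 and C3-C8. As drawn, C7-C4 rises to a double bond, C1-C7 and C4-C3 drop to single bonds, and the triple bond C5-C8 ends up as a double bond.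

The forecaster reasoned that the cyano group should polarize the triple bond and make C5 the more electrophilic end. It reasoned that the tert-butyl group on C7 should enlarge the donor orbital coefficient at the adjacent end C1. The forecaster concluded that the strongest orbital interaction should lie between C1 and C5. It expected that bond to be distinctly more advanced than C3-C8 at the transition state, and it guessed a length for each. For the barrier, the forecaster thought a diene locked in its reactive shape by the ring should be fast. It thought the cyano-bearing alkyne should be a reasonably good partner, though one that must bend. The forecaster judged the tert-butyl group too remote from both forming bonds to add much cost, and it guessed one figure for the enthalpy of activation. The forecaster reasoned that a strongly exothermic step with long forming bonds should have an early transition state.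

Now the calculation. Unless something else is named, an energy here is an enthalpy at ωB97M-V/def2-TZVP on geometries from B3LYP-D3(BJ)/def2-SVP in the gas phase and a barrier is counted from the separated molecules. First comes a barrier of 9.3 kcal/mol above the separated molecules, in electronic energy at B3LYP-D3(BJ)/def2-SVP in the gas phase. Reaching the geometry of the top costs each partner something, and the electronic distortion energy of partner A at B3LYP-D3(BJ)/def2-SVP in the gas phase, 13.8 kcal/mol, is larger than that of partner B, 11.4 kcal/mol. Set against this stands an electronic interaction energy of -15.8 kcal/mol between the two distorted partners at the transition state at B3LYP-D3(BJ)/def2-SVP in the gas phase. The climb in enthalpy comes out as a barrier of 16.2 kcal/mol above the separated molecules, in enthalpy at ωB97M-V/def2-TZVP//B3LYP-D3(BJ)/def2-SVP in the gas phase. The blind forecast of 16.0 kcal/mol for the barrier in enthalpy above the separated molecules at ωB97M-V/def2-TZVP//B3LYP-D3(BJ)/def2-SVP in the gas phase was 0.2 kcal/mol too low, which counts as a hit. For the whole step the calculation has a reaction energy of -38.7 kcal/mol between the separate, relaxed molecules of the two sides, in enthalpy at ωB97M-V/def2-TZVP//B3LYP-D3(BJ)/def2-SVP in the gas phase.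

On to the geometry. The path has a single stage. For scale, take a C1-C5 distance of 1.53 Å at the product end of the path and a C3-C8 distance of 1.55 Å. The optimised structure at the top has a C1-C5 distance of 2.03 Å at the transition state. The forecast of 2.15 Å for C1-C5 was 0.12 Å too long, which counts as a hit. Its partner bond comes with a C3-C8 distance of 2.56 Å. The forecast of 2.40 Å for C3-C8 was 0.16 Å too short.

Next, how far the electrons have moved, with one convention to note: by bond order is meant the Wiberg bond order in the IAO basis, by charge the IAO charge, at B3LYP-D3(BJ)/def2-SVP. Between the two molecules, partner A has given up 0.22 e of charge at the transition state, and partner B has taken up 0.22 e of charge at the transition state. Inside partner A the computed structure has C7-C4 with a bond order of 1.32 at the transition state, C1-C7 with a bond order of 1.38 and C4-C3 with a bond order of 1.57. In partner B the old triple bond appears as C5-C8 with a bond order of 2.32. For the new bonds, the bond order of C1-C5 at the transition state, 0.44, is larger than that of C3-C8, 0.19. C1-C5 has made 43% of its change in bond order at the transition state, and C3-C8 has made 20% of its change in bond order. Along the path C1-C5 changes before C3-C8. On average the two forming bonds stand at 31% of their change in bond order at the transition state, with a synchronicity of 0.63 at the transition state. As for where the top of the climb lies on the path, the blind forecast that the transition state would be early holds: the transition state is early.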